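Reading this as someone who makes molecules, I start with what hangs on each atom that has to react. One reactant is `CC(=O)[C:9]#[N+:3][N-:5]C`. C9 sits at the carbon end of the chain and carries an acetyl group, so a ketone carbonyl stands right next to it. N3 is the middle atom, joined to C9 and N5, and has the formal positive charge. N5 has the formal negative charge and carries a methyl group. The other reactant is `CS[C:2]#[CH:6]`, a terminal alkyne. Its methylthio group sits on C2, and C6 carries the one hydrogen.

Written out whole, the step is `CC(=O)[C:9]#[N+:3][N-:5]C.CS[C:2]#[CH:6]>>CS[c:2]1[c:9](C(C)=O)[n:3][n:5](C)[cH:6]1`. As drawn, from left to right, this step is a 1,3-dipolar cycloaddition of a nitrile imine to an alkyne.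

The drawing tells me which atoms pair up. C9 links to C2, so the carbon with the acetyl group ends up bonded to the carbon with the sulfur. N5 links to C6, so the nitrogen with the methyl group ends up bonded to the carbon with the hydrogen. Two bonds form, C9-C2 and N5-C6. The drawn product, `CS[c:2]1[cH:6][n:5](C)[n:3][c:9]1C(C)=O`, is a five-membered ring with the acetyl and methylthio groups on neighbouring carbons. Going round the ring from C9, the atoms run N3, N5, C6, C2 and back to C9. C9-N3 is drawn as a triple bond in one reactant, C2-C6 as a triple bond in the other, and each ends up as a ring bond.

Nothing in the drawing gives me the height of the climb or its place on the path, so those are the things to ask. The terms of the account come next. Unless something else is named, an energy here is an electronic energy at B3LYP-D3(BJ)/def2-SVP in the gas phase and a barrier is counted from the complex of the two partners. By bond order is meant the Wiberg bond order in the IAO basis, by charge the IAO charge.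

Where does the transition state lie? 22% of the stretch of the path in which the bonds change lies before the transition state. Look at the pairs C9, C2 and N5, C6: once 22% of the stretch of the path in which the bonds change lies behind, the electronic energy at B3LYP-D3(BJ)/def2-SVP in the gas phase has come to 10.1 kcal/mol above the complex of the two partners; C9-C2 measures 2.41 Å (bond order 0.19), N5-C6 measures 2.37 Å (0.19).

How high is the barrier? The calculation gives a 10.1 kcal/mol barrier at B3LYP-D3(BJ)/def2-SVP in the gas phase, in electronic energy, above the complex of the two partners. Beside it stands an 11.6 kcal/mol barrier at ωB97M-V/def2-TZVP//B3LYP-D3(BJ)/def2-SVP in the gas phase, in electronic energy, above the complex of the two partners.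

How far have the forming bonds moved at the transition state? The two forming bonds have made 15% of their change in bond order at the transition state, on average: by that measure (under 40% early, over 60% late) it is early; where it lies on the way, in per cent of the stretch, is another measure. Along the path the bonds change in one stage.

Then look at C9-C2 and N5-C6 once more: once 98% of the stretch of the path in which the bonds change lies behind, the electronic energy at B3LYP-D3(BJ)/def2-SVP in the gas phase has come to 78.7 kcal/mol below the complex of the two partners; C9-C2 measures 1.50 Å (bond order 1.18), N5-C6 measures 1.46 Å (1.14).

The path goes on beyond the point at 98% of that stretch: the energy there is still 29.2 kcal/mol above the minimum at the product end of the path. The whole step carries a -107.9 kcal/mol reaction energy at B3LYP-D3(BJ)/def2-SVP in the gas phase, in electronic energy, between the minima at the two ends of the path.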